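Let us begin at the reactant end of the path, with nothing on the board but the two species as drawn. We write the whole step out in one line: `[F:6][C:9][F:2].Fc1ccccc1[C:5]#[C:3]C(F)(F)F>>Fc1ccccc1[C:5]1=[C:3](C(F)(F)F)[C@:9]1([F:6])[F:2]`. The species on the left is a single carbon, C9, with two fluorines on it, F6 and F2, and C9 carries nothing else. The species beside it has a triple bond between C5 and C3. C5 bears the benzene ring with its own fluorine, and C3 bears the trifluoromethyl group. As drawn, from left to right, this step is an addition of a singlet carbene to an alkyne (a cyclopropene forms).

On the right of the arrow, C9 is joined to both C5 and C3, so two bonds form, C9-C5 and C9-C3. C5 and C3 stay joined to each other, and the link between them is drawn double. F6 and F2 stay on C9 in the drawing, the benzene ring stays on C5, and the trifluoromethyl group stays on C3. The product has a three-membered ring, with a double bond inside that ring. No bond to the fluorine of the benzene ring or to the fluorines of the trifluoromethyl group forms or breaks as drawn. C9, C5 and C3 are the reacting carbons, so these three atoms keep our attention from here on.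

Two conventions go on the board next. What follows is electronic energy at B3LYP-D3(BJ)/def2-SVP in the gas phase wherever nothing else is named, with each barrier counted from the complex of the two partners. Charges are IAO charges and bond orders are Wiberg bond orders in the IAO basis.

Our eyes go to C9, and to its distances from C5 and C3: at 3% of the stretch of the path in which the bonds change the electronic energy at B3LYP-D3(BJ)/def2-SVP in the gas phase is 5.2 kcal/mol above the complex of the two partners, with C9-C5 at 2.58 Å (bond order 0.06), C9-C3 at 2.87 Å (0.06).

Where on the path does the transition state lie? The transition state comes at 39% of the stretch of the path in which the bonds change. What do C9-C5 and C9-C3 look like at that saddle point? At 39% of the stretch of the path in which the bonds change the electronic energy at B3LYP-D3(BJ)/def2-SVP in the gas phase is 10.4 kcal/mol above the complex of the two partners, with C9-C5 at 1.99 Å (bond order 0.39), C9-C3 at 2.55 Å (0.30). How high does that saddle point stand? The calculation finds a barrier in electronic energy above the complex of the two partners at B3LYP-D3(BJ)/def2-SVP in the gas phase that comes to 10.4 kcal/mol. Right beside it we set a barrier in electronic energy above the complex of the two partners at ωB97M-V/def2-TZVP//B3LYP-D3(BJ)/def2-SVP in the gas phase that comes to 16.1 kcal/mol. How far along does it lie, judged by the bonds themselves? Judged by how far the bond changes have come at the transition state, 34% on average (under 40% early, over 60% late), the transition state is early; the per cent of the stretch says where it lies on the way, which is another measure. Along the path the bonds change in one stage.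

Past the saddle point, our eyes go back to C9, C5 and C3: at 98% of the stretch of the path in which the bonds change the electronic energy at B3LYP-D3(BJ)/def2-SVP in the gas phase is 26.1 kcal/mol below the complex of the two partners, with C9-C5 at 1.43 Å (bond order 1.02), C9-C3 at 1.67 Å (0.85). At 98% of that stretch the path is not yet at its end: the energy there lies 27.5 kcal/mol above the minimum at the product end of the path. The calculation arrives at a reaction energy in electronic energy between the minima at the two ends of the path at B3LYP-D3(BJ)/def2-SVP in the gas phase that comes to -53.6 kcal/mol.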